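How far along its path does the saddle point of this step lie, and how does that place stand beside the reaction energy and beside the other steps of its class?

At the reactant end of the path, before any bond has started to change, there is one molecule, and the reaction as drawn takes it to two: `COc1ccc([C:7]2=[C:6](C(F)(F)F)[CH2:4][S:2](=O)(=O)[CH2:9]2)cc1>>COc1ccc([C:7]([C:6](C(F)(F)F)=[CH2:4])=[CH2:9])cc1.O=[S:2]=O`.

The step drawn here, read from left to right, is a cheletropic loss of sulfur dioxide from a 3-sulfolene to a diene.

The reactant, `COc1ccc([C:7]2=[C:6](C(F)(F)F)[CH2:4][S:2](=O)(=O)[CH2:9]2)cc1`, holds a ring of five atoms: the sulfur S2, the methylene carbons C4 and C9 on either side of it, and the alkene carbons C6 and C7, which are joined to each other by the double bond of the ring. S2 carries two oxygens, each doubly bonded, and its other two bonds go to C4 and to C9. C4 and C9 each carry two hydrogens. C6, the neighbour of C4, bears a trifluoromethyl group. C7, the neighbour of C9, bears a phenyl ring with a methoxy group para to the point of attachment. The two methylene ends of the ring are thus flanked by different groups: the carbon beside C4 carries the fluorinated group, and the carbon beside C9 carries the methoxyphenyl group.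

Reading across the arrow, two bonds break, C4-S2 and C9-S2, and no two atoms that were apart become bonded. S2 leaves with both its oxygens as sulfur dioxide, `O=S=O`. The four carbons C4, C6, C7 and C9 stay joined in one open chain, the diene `[CH2:9]=[C:7]([C:6](=[CH2:4])C(F)(F)F)c1ccc(OC)cc1`. Within that chain, C4-C6 rises to a double bond, C7-C9 rises to a double bond, and C6-C7 drops to a single bond. C4 and C9 are now the two methylene ends of the diene, each with its two hydrogens. C6 and C7 are its inner carbons, and each keeps its group: the trifluoromethyl group stays on C6 and the methoxyphenyl group stays on C7.

Energies are electronic, at B3LYP-D3(BJ)/def2-SVP in the gas phase, counted from the minimum at the reactant end of the path; how far a bond has come means the share made of its change in Wiberg bond order between the path's two ends.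

20.8 kcal/mol is the barrier, +1.2 kcal/mol the reaction energy.

At the saddle point C4-S2 measures 2.47 Å (bond order 0.27) and C9-S2 measures 2.15 Å (bond order 0.44).

The 408 steps of its class, computed alike, have a median of 54% for how far the two breaking bonds have come at the saddle point, and eight of ten lie between 50% and 58%; here it is 54% on the mean: this step lies inside that span.

Cut in two at their median reaction energy, +1.1 kcal/mol, these steps stand so: the half with the lower reaction energies has its saddle points at a median of 54%, the other half at 55%: within a point of each other: in this class the two halves do not part; this step is of the half with the higher reaction energies.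

Three classes, computed alike and ordered by their median reaction energies, each with that median and, behind it, the median of how far the bonds have come at its saddle points: 3,848 steps of the kind a Diels-Alder reaction: -34.9 kcal/mol, 35%; 162 steps of the kind a [3,3]-sigmatropic rearrangement of an allylic cyanate or thiocyanate to an isocyanate or isothiocyanate: -29.8 kcal/mol, 38%; this step's own class, 408 steps: +1.1 kcal/mol, 54%.

On a next step of this step's class allow for 4 points to either side of the class's median: eight of ten or more of its steps lie within that. Oxidised sulfur needs a larger basis than def2-SVP. On the same geometries the more reliable ωB97M-V/def2-TZVP gives this step a barrier of 35.2 kcal/mol and a reaction energy of +13.1 kcal/mol. At ωB97M-V/def2-TZVP the median reaction energy for this step's class would be about +14 kcal/mol in place of +1.1 kcal/mol.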